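Which groups sit at the reacting atoms? In `N#CC[C@@H:6]1[CH:2]=[CH:3][CH2:8][S@@:7](=O)[O:1]1>>N#CC/[CH:6]=[CH:2]/[CH:3]=[CH2:8].O=[S:7]=[O:1]`, C6 carries a cyanomethyl group and one hydrogen. C8 is a methylene carbon. C2 and C3, the alkene carbons, carry one hydrogen each. S7 carries a doubly bonded oxygen outside the ring. As drawn, from left to right, this step is a retro-hetero-Diels-Alder loss of sulfur dioxide from a sultine to a diene.

What is each molecule? The left side is one molecule, the sultine `N#CC[C@@H:6]1[CH:2]=[CH:3][CH2:8][S@@:7](=O)[O:1]1`. Its ring has six atoms, in the order C6, C2, C3, C8, S7, O1, and C6 and S7 are both drawn as stereocentres. The right side is two molecules. One is the open-chain diene `[CH2:8]=[CH:3]/[CH:2]=[CH:6]/CC#N`, in which C6, C2, C3 and C8 form a chain of four carbons. The other is sulfur dioxide `O=[S:7]=[O:1]`, which holds S7, O1 and the second oxygen.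

Which bonds are gone, and which are new on the product side? C8-S7 breaks. C6-O1 breaks. C8-C3 rises to a double bond. C2-C6 rises to a double bond. O1-S7 rises to a double bond. C3-C2 drops to a single bond.

The comparison is of electronic energies in the gas phase; a reaction energy is the difference between the separate, relaxed molecules of the two sides; both levels are run on one set of geometries, from B3LYP-D3(BJ)/def2-SVP. For this step the calculation gives a reaction energy of 14.8 kcal/mol at B3LYP-D3(BJ)/def2-SVP and of 4.1 kcal/mol at B3LYP-D3(BJ)/def2-TZVP: the reaction energy shifts by -10.7 kcal/mol. Among the 326 steps counted for this class, the shift has its median at -10.8 kcal/mol; -11.6 kcal/mol to -10.1 kcal/mol holds eight of ten; this step is among those counted and lies inside that span. With a further step of this class in hand, the reaction energy at B3LYP-D3(BJ)/def2-TZVP is estimated as the one at B3LYP-D3(BJ)/def2-SVP less 10.8 kcal/mol, with a margin of 0.8 kcal/mol, as far as that span reaches from the median; that margin is on the change of level alone. Applied to this step, the rule turns 14.8 kcal/mol into 4.0 kcal/mol (less 10.8 kcal/mol); the value computed at B3LYP-D3(BJ)/def2-TZVP is 4.1 kcal/mol; the difference, 0.1 kcal/mol, is inside the margin.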